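Only the drawn structures and the bonds that change lay before the forecaster, and every computed number stayed hidden from it. The step as drawn is `CN(C)C(=O)[CH:4]=[N+:6]=[N-:9].C[C:3]#[C:2]C>>CN(C)C(=O)[C@@H:4]1[N:6]=[N:9][C:2](C)=[C:3]1C`. The step drawn here, read from left to right, is a 1,3-dipolar cycloaddition of a diazo compound to an alkyne. Partner A is `CN(C)C(=O)[CH:4]=[N+:6]=[N-:9]`, which bears C4, N6 and N9, and partner B is `C[C:3]#[C:2]C`, which bears C2 and C3. In the drawing, C4 carries one hydrogen and the dimethylamide group, and N6 stands between C4 and N9, with a positive formal charge on N6 and a negative one on N9. C3 and C2 are joined by a triple bond, and each of them bears a methyl group. Two bonds form, C4-C3 and N9-C2, and the product holds a five-membered ring of C4, N6, N9, C2 and C3. In that ring C4-N6 drops to a single bond, and C3-C2 is drawn as a double bond. The ring carries the dimethylamide group on C4 and keeps the methyl groups on C2 and C3.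

The forecaster reasoned that the amide group would withdraw electron density from C4. It expected the two methyl groups to make the alkyne electron-rich, and it argued that this mismatch should favour the bond between C4 and C3. The forecaster concluded that C4-C3 should be clearly shorter than N9-C2 at the transition state. The forecaster argued that the linear alkyne would have to bend on the way to the ring, and it concluded that this bending should push the barrier upward. The forecaster pictured both forming bonds as still long and the alkyne as only partly bent. It also pictured a clearly exothermic step with a ring already organised, and it concluded that the transition state would be central.

The path runs in one stage. The transition state is s-trans: the oxygen of the non-reacting carbonyl group on C4 lies on the side of its bond to C4 away from the double bond C4-N6. The optimised transition state has a C4-C3 distance of 2.23 Å at the transition state, against a C4-C3 distance of 1.50 Å at the product end of the path. The blind forecast of 2.25 Å for C4-C3 at the transition state came out 0.02 Å too long, which counts as a hit. For the nitrogen-carbon contact, the structure gives an N9-C2 distance of 2.29 Å, against an N9-C2 distance of 1.43 Å at the product end of the path. The blind forecast of 2.55 Å for N9-C2 at the transition state came out 0.26 Å too long.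

The energetics now come in, and what follows is electronic energy at PBE0-D3(BJ)/def2-TZVP on geometries from B3LYP-D3(BJ)/def2-SVP in the gas phase, with each barrier counted from the complex of the two partners, wherever nothing else is named. The cost of reaching the geometry of the saddle point divides between the two partners. The electronic distortion energy of partner A at B3LYP-D3(BJ)/def2-SVP in the gas phase, 23.4 kcal/mol, is larger than that of partner B, 11.8 kcal/mol. Between the distorted partners the calculation finds an electronic interaction energy of -16.9 kcal/mol between the two distorted partners at the transition state at B3LYP-D3(BJ)/def2-SVP in the gas phase. The 23.4 kcal/mol of electronic energy to distort partner A, the 11.8 kcal/mol of electronic energy to distort partner B and the electronic interaction energy of -16.9 kcal/mol between them add up to the barrier of 18.3 kcal/mol in electronic energy above the separated molecules at B3LYP-D3(BJ)/def2-SVP in the gas phase. The barrier of the step as a whole comes out as a 23.2 kcal/mol barrier at PBE0-D3(BJ)/def2-TZVP//B3LYP-D3(BJ)/def2-SVP in the gas phase, in electronic energy, above the complex of the two partners. The blind forecast of 17.5 kcal/mol for the barrier in electronic energy above the complex of the two partners at PBE0-D3(BJ)/def2-TZVP//B3LYP-D3(BJ)/def2-SVP in the gas phase came out 5.7 kcal/mol too low. Next comes a reaction energy of -49.1 kcal/mol at PBE0-D3(BJ)/def2-TZVP//B3LYP-D3(BJ)/def2-SVP in the gas phase, in electronic energy, between the minima at the two ends of the path.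

Charges are IAO charges and bond orders are Wiberg bond orders in the IAO basis, at B3LYP-D3(BJ)/def2-SVP. How far have the bonds come at the transition state? The optimised structure has a bond order of 0.30 for C4-C3 at the transition state and a bond order of 0.27 for N9-C2. Within the two partners the same structure shows a bond order of 1.27 for C4-N6, a bond order of 2.46 for C3-C2 and a bond order of 2.27 for N6-N9. For the new bonds, C4-C3 has made 30% of its change in bond order, and N9-C2 has made 24% of its change in bond order. The two forming bonds have made 27% of their change in bond order on average. The blind forecast that the transition state would be central does not hold: the transition state is early.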